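The forecaster saw only the structures, the bonds that change, the level and the medium, with no number of the calculation in sight. The reaction as drawn is `C[C:5](C)(C[CH:6]=O)[CH:4]=O>>C[C:5]1(C)C[C:6]1=O.O=[CH2:4]`. In the reactant, C5 bears two methyl groups and is joined to the aldehyde carbon C4 and to a methylene carbon. That methylene carbon leads on to the second aldehyde carbon C6, which holds H6. Two bonds form and two break: C4-H6 and C5-C6 form, while C6-H6 and C5-C4 break. The new C5-C6 bond closes a three-membered ring made of C5, the methylene carbon and C6, and the carbonyl group stays on C6 inside that ring. C4 leaves with its oxygen, its own hydrogen and H6 as formaldehyde. The reacting atoms C4, C5, C6 and H6 form a ring of four atoms at the transition state.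

The forecaster reasoned that four atoms in a cyclic array could not arrange their bonding and antibonding orbitals comfortably. The forecaster concluded that this array should carry a large intrinsic barrier. The forecaster judged that the three-membered ring should make the step strongly uphill. The forecaster inferred that this uphill outcome should place the transition state late, close to the product. A late transition state should put the migrating hydrogen closer to its destination C4 than to its origin C6. C4-H6 was expected to stretch moderately beyond a normal aldehyde carbon-hydrogen bond, and C6-H6 was expected to be the longer of the two. The barrier should combine the cost of the four-atom array with the cost of the uphill outcome.

Energies need a convention: barriers are counted from the minimum at the reactant end of the path; unless something else is named they are given in electronic energy, in the gas phase, at B3LYP-D3(BJ)/def2-SVP. The calculation assigns the step a 40.9 kcal/mol reaction energy in electronic energy between the minima at the two ends of the path at B3LYP-D3(BJ)/def2-SVP in the gas phase. How high is the saddle point? Evaluated again on the structures of the path, it shows a barrier of 92.8 kcal/mol in electronic energy above the minimum at the reactant end of the path at M06-2X/def2-TZVP//B3LYP-D3(BJ)/def2-SVP in the gas phase. Another evaluation gives a barrier of 94.4 kcal/mol in electronic energy above the minimum at the reactant end of the path at ωB97M-V/def2-TZVP//B3LYP-D3(BJ)/def2-SVP in the gas phase. In the convention named above, the computed value is a barrier of 87.6 kcal/mol in electronic energy above the minimum at the reactant end of the path at B3LYP-D3(BJ)/def2-SVP in the gas phase. The blind forecast of 62.0 kcal/mol for the barrier in electronic energy above the minimum at the reactant end of the path at B3LYP-D3(BJ)/def2-SVP in the gas phase came out 25.6 kcal/mol too low.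

Where does H6 stand at the saddle point? At the carbon that receives it, the path ends with C4-H6 measuring 1.12 Å at the product end of the path, and the optimised saddle point has C4-H6 measuring 1.25 Å at the transition state. The forecast of 1.30 Å for C4-H6 came out 0.05 Å too long, which counts as a hit. At the carbon that gives it up, the path starts with C6-H6 measuring 1.12 Å at the reactant end of the path, and the saddle point has C6-H6 measuring 1.47 Å at the transition state. The forecast of 1.45 Å for C6-H6 came out 0.02 Å too short, which counts as a hit.

What of the two carbon-carbon bonds? Between C5 and C4 the path begins with C5-C4 measuring 1.53 Å at the reactant end of the path and reaches C5-C4 measuring 2.37 Å at the transition state. Between C5 and C6 the saddle point has C5-C6 measuring 1.87 Å, and the path ends with C5-C6 measuring 1.47 Å at the product end of the path.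

Turning from lengths to bonding, bond orders are Wiberg bond orders in the IAO basis and charges are IAO charges. The bond order of C5-C6 at the transition state, 0.44, is smaller than that of C4-H6, 0.58. For the two breaking bonds, the bond order of C6-H6 at the transition state, 0.29, and that of C5-C4, 0.26, are about the same. How is the charge shared out on the way to the saddle point? For H6 the path starts with a charge of 0.09 e on H6 at the reactant end of the path, and the saddle point has a charge of 0.09 e on H6 at the transition state. C6 carries a charge of 0.28 e on C6 at the reactant end of the path and then a charge of 0.35 e on C6 at the transition state. C4 carries a charge of 0.27 e on C4 at the reactant end of the path and then a charge of 0.15 e on C4 at the transition state.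

How far have the bonds come? For the forming bonds, C4-H6 has made 63% of its change in bond order, and C5-C6 has made 46% of its change in bond order. For the breaking bonds, C6-H6 has made 68% of its change in bond order, and C5-C4 has made 73% of its change in bond order. At the transition state, C5-C4 and C6-H6 are about equally far along. The path runs in one stage. The four forming and breaking bonds have made 62% of their change in bond order on average at the transition state. The blind forecast that the transition state would be late holds: the saddle point is late.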